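Student: How high is the barrier when the alkenyl carbon moves onto the carbene carbon in `[H]/[O+:4]=[C-:1]/[C:3](C)(O)/[C:2](N)=C/C`, and what does the transition state look like?

Tutor: Let us begin with what a forecaster thought who saw only the drawn structures. The forecaster reasoned that the carbene carbon C1 could take up a migrating group with a very small climb. It reasoned that an empty orbital on C1 could accept electron density from the neighbouring carbon-carbon bond before anything had to break. The migrating carbon C2 belongs to an alkenyl group that carries an amino group, and the forecaster thought that this group would bridge between C3 and C1 through its pi electrons. The hydroxyl group on C3 was expected to support positive character growing at C3. The hydroxyl group on C1 was expected to damp the appetite of the carbene, so the forecaster expected a low barrier that would still stand above zero. The forecaster argued that a step releasing so much energy should reach its transition state early. It pictured C2 bridging unevenly, and it expected C2 to stay closer to C3 than to C1.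

Now read the structures yourself. The labelled reaction is `[H]/[O+:4]=[C-:1]/[C:3](C)(O)/[C:2](N)=C/C>>C/C=[C:2](N)/[C:1]([OH:4])=[C:3](\C)O`. C1 bears the protonated oxygen O4 and is joined to C3. C3 carries a methyl group, a hydroxyl group and C2. In this step C1-C2 forms and C3-C2 breaks. C1, C2 and C3 are the three atoms of the ring in the transition state, and the product is `C/C=C(N)/C(O)=C(\C)O`.

What does the geometry look like at the saddle point? The calculation starts from a C3-C2 distance of 1.55 Å at the reactant end of the path. At the top it gives lengths of 1.84 Å for C1-C2 and 1.81 Å for C3-C2 at the transition state. The new bond then settles at a C1-C2 distance of 1.47 Å at the product end of the path.

To ask how far each bond has come we need a convention: by bond order is meant the Wiberg bond order in the IAO basis, by charge the IAO charge, at B3LYP-D3(BJ)/def2-SVP. The calculation finds C1-C2 with a bond order of 0.50 at the transition state and C3-C2 with a bond order of 0.53. On the course of the two changes, along the path C1-C2 and C3-C2 change together, and the two forming and breaking bonds have made 43% of their change in bond order on average at the transition state. The calculation also gives a synchronicity of 0.99 at the transition state, and the path has a single stage.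

Now the energies, which need a convention too: the level is M06-2X/def2-TZVP//B3LYP-D3(BJ)/def2-SVP in the gas phase and the energies are given in electronic energy, unless something else is named; a barrier is counted from the minimum at the reactant end of the path. For the climb the calculation gives a barrier of 16.0 kcal/mol in electronic energy above the minimum at the reactant end of the path at M06-2X/def2-TZVP//B3LYP-D3(BJ)/def2-SVP in the gas phase. You may ask whether this depends on the functional; on this one geometry the barrier in electronic energy above the minimum at the reactant end of the path in the gas phase comes to 15.9 kcal/mol at B3LYP-D3(BJ)/def2-SVP, 17.8 kcal/mol at ωB97M-V/def2-TZVP and 16.0 kcal/mol at M06-2X/def2-TZVP. For the whole step the calculation gives a reaction energy of -50.1 kcal/mol in electronic energy between the minima at the two ends of the path at M06-2X/def2-TZVP//B3LYP-D3(BJ)/def2-SVP in the gas phase.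

That leaves the guesses, taken one at a time. On the height of the climb, the blind forecast of 7.0 kcal/mol for the barrier in electronic energy above the minimum at the reactant end of the path at M06-2X/def2-TZVP//B3LYP-D3(BJ)/def2-SVP in the gas phase came out 9.0 kcal/mol too low. On where the saddle point lies along the path, the blind forecast that the transition state would be early does not hold: the transition state is central. On the forming bond, the blind forecast of 2.05 Å for C1-C2 at the transition state came out 0.21 Å too long. On the breaking bond, the forecast of 1.80 Å for C3-C2 came out 0.01 Å too short, which counts as a hit.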